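`C[N:6]=[CH2:9].[H]/N=[CH:8]\[NH2:1]`

Student: What does a methyl group on C8, in place of hydrogen, do to this four-atom exchange?

Tutor: Begin with the bonds. C9-N1 forms, N6-C8 forms, and N1-C8 breaks, while C9-N6 drops to a single bond. The four atoms N1, C8, N6 and C9 make up the ring of reacting atoms at the saddle point. For the hydrogen member the whole step is `C[N:6]=[CH2:9].[H]/N=[CH:8]\[NH2:1]>>[H]/N=[CH:8]\[N:6](C)[CH2:9][NH2:1]`, and for the methyl member it is `C[N:6]=[CH2:9].[H]/N=[C:8](/C)[NH2:1]>>[H]/N=[C:8](/C)[N:6](C)[CH2:9][NH2:1]`. The imine `C=NC` is common to both. The amidine is `[H]/N=C\N` in one case and `[H]/N=C(/C)N` in the other.

Where does the change sit? The varied group stands directly on C8, an atom that takes on one bond and gives up another. That leaves several things open. How high is each barrier? How far has each bond at C8 come at the saddle point? Does C9-N1, which does not touch C8, show anything different?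

An energy needs its convention: barriers are counted from the separate reactants, each as the data set optimised it on its own; unless something else is named they are given in electronic energy, in the gas phase, at B3LYP-D3/TZVP. The energies are the RGD1 data set's own, at B3LYP-D3/TZVP; the set assigned each saddle point to its reaction with a trained classifier and reports no path followed from any of them at a DFT level; bond orders and charges are ours, at B3LYP-D3(BJ)/def2-SVP on the data set's geometries. With that in place, the calculation gives this for the pair: the barrier in electronic energy at B3LYP-D3/TZVP in the gas phase (above the separate reactants, each as the data set optimised it on its own) of the methyl member and that of the hydrogen member lie 0.6 kcal/mol apart, which counts as about the same.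

Now the two saddle points, bond by bond. A word on the measure: the bond orders are of Wiberg's kind, in the IAO basis, at B3LYP-D3(BJ)/def2-SVP on the data set's geometries. The group stands on C8. The new bond at that atom is N6-C8, and the calculation finds that the share of its change in bond order that N6-C8 has made at the transition state of the hydrogen member, 34%, and that at the transition state of the methyl member, 31%, are about the same. The other bond at C8 is the one to N1, where the share of its change in bond order that N1-C8 has made at the transition state of the hydrogen member, 33%, and the share of its change in bond order that C8-N1 has made at the transition state of the methyl member, 34%, are about the same. Within each member these two bonds can be set side by side: N6-C8 and N1-C8 are about equally far along at the transition state of the hydrogen member, and C8-N1 and N6-C8 are about equally far along at the transition state of the methyl member.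

Next comes C9-N1, one atom removed from the varied position. The calculation finds that the share of its change in bond order that C9-N1 has made at the transition state of the hydrogen member, 66%, and that at the transition state of the methyl member, 70%, are about the same. Against the new bond at C8, at the transition state of the hydrogen member, C9-N1 is further along than N6-C8, and at the transition state of the methyl member, N6-C8 is less advanced than C9-N1.

How evenly do the three bonds change? The calculation gives two measures. On the mean, the mean share of their change in bond order that the three forming and breaking bonds have made at the transition state of the hydrogen member, 45%, and that at the transition state of the methyl member, 45%, are about the same. On the spread, the synchronicity at the transition state of the hydrogen member, 0.75, and that at the transition state of the methyl member, 0.72, are about the same. On the position of the saddle point between the two sides, the transition state is central in both members.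

What remains is the product side, where the calculation finds that the reaction energy in electronic energy at B3LYP-D3/TZVP in the gas phase (between the molecules of the two sides, each as the data set optimised it on its own) for the methyl member, -10.4 kcal/mol, is higher than that for the hydrogen member, -16.4 kcal/mol.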